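Question: what does the transition state of the step `[CH3:3][OH:5].COC(=O)c1ccc([C:7](C)=[O:6])cc1>>[CH2:3]=[O:5].COC(=O)c1ccc([C@H:7](C)[OH:6])cc1` look like, and how much energy does it take to reach it?

The forecaster could see the structures, the bonds that change, the level and the medium, and it could see no number of the calculation. The step drawn here, read from left to right, is an uncatalysed transfer of two hydrogens from an alcohol to a carbonyl group. Partner A is `[CH3:3][OH:5]`, which bears H3, C3, O5 and H5, and partner B is `COC(=O)c1ccc([C:7](C)=[O:6])cc1`, which bears O6 and C7.

Read the drawing atom by atom. In partner A, C3 carries H3 and two more hydrogens, and it is joined to O5, which carries H5. In partner B, C7 carries a methyl group and a benzene ring and is double-bonded to O6, and the ring carries a methyl ester group on the opposite side. Across the arrow, H3 has moved from C3 to C7 and H5 has moved from O5 to O6. So H3-C7 and H5-O6 form, while H3-C3 and O5-H5 break. C3-O5 rises to a double bond and C7-O6 drops to a single bond.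

The forecaster reasoned that such a double hydrogen transfer would be very demanding with no metal, acid or base to polarise the carbonyl group. It judged that the ester group would make C7 accept H3 a little more willingly, and that the effect on the barrier would be slight. It expected a transition state central in overall progress, with the heavy atoms near the midway arrangement. The forecaster expected H5 to stand slightly past the midpoint between O5 and O6, with H5-O6 partly formed and O5-H5 stretched.

Now the calculated path. The path runs in one stage. For the bond that breaks at O5, the optimised structures have O5-H5 at 0.97 Å at the reactant end of the path and O5-H5 at 1.27 Å at the transition state. The forecast of 1.27 Å for O5-H5 was exactly right, which counts as a hit. For the bond that forms at O6, the calculation has H5-O6 at 0.97 Å at the product end of the path and H5-O6 at 1.12 Å at the transition state. The forecast of 1.15 Å for H5-O6 was 0.03 Å too long, which counts as a hit. The other moving hydrogen stands at the transition state with H3-C3 at 1.33 Å and H3-C7 at 1.36 Å.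

Lengths alone leave open how much electron density has moved, so the next measures are charges and bond orders. Bond orders are Wiberg bond orders in the IAO basis and charges are IAO charges, at B3LYP-D3(BJ)/def2-SVP. The carbon that gives up H3 goes from C3 with a charge of -0.16 e at the reactant end of the path to C3 with a charge of 0.01 e at the transition state. The carbon that receives it goes from C7 with a charge of 0.38 e at the reactant end of the path to C7 with a charge of 0.26 e at the transition state. The two carbon-oxygen bonds appear there as C3-O5 with a bond order of 1.37 and C7-O6 with a bond order of 1.24.

How far has each of the four bonds come? For the pair around H3, H3-C3 stands at 50% of its change in bond order, and H3-C7 stands at 48% of its change in bond order. At the transition state, H3-C3 and H3-C7 are about equally far along. Around H5, H5-O6 stands at 60% of its change in bond order at the transition state, and O5-H5 stands at 60% of its change in bond order. At the transition state, H5-O6 and O5-H5 are about equally far along. On average the four forming and breaking bonds stand at 54% of their change in bond order at the transition state, and the structure has a synchronicity of 0.93 at the transition state. The blind forecast that the transition state would be central holds: the transition state is central.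

What remains is the energy. Barriers are counted from the separated molecules; unless something else is named they are given in electronic energy, in the gas phase, at ωB97M-V/def2-TZVP//B3LYP-D3(BJ)/def2-SVP. The two sides of the step are separated by a 9.3 kcal/mol reaction energy in electronic energy between the separate, relaxed molecules of the two sides at ωB97M-V/def2-TZVP//B3LYP-D3(BJ)/def2-SVP in the gas phase. Between the frontier orbitals of the partners, the gap from the HOMO of partner A to the LUMO of partner B at B3LYP-D3(BJ)/def2-SVP, 5.0 eV, is smaller than the gap from the HOMO of partner B to the LUMO of partner A at B3LYP-D3(BJ)/def2-SVP, 8.5 eV. Splitting the saddle point into distortion and interaction, the 58.2 kcal/mol of electronic energy to distort partner A, the 16.7 kcal/mol of electronic energy to distort partner B and the electronic interaction energy of -49.9 kcal/mol between them add up to the barrier of 25.0 kcal/mol in electronic energy above the separated molecules at B3LYP-D3(BJ)/def2-SVP in the gas phase. The electronic distortion energy of partner A at B3LYP-D3(BJ)/def2-SVP in the gas phase, 58.2 kcal/mol, is larger than that of partner B, 16.7 kcal/mol. For the height of the saddle point across the methods applied, on the geometries optimised at B3LYP-D3(BJ)/def2-SVP, the saddle point's and those of the minima on both sides, the barrier in electronic energy above the separated molecules in the gas phase comes to 25.0 kcal/mol at B3LYP-D3(BJ)/def2-SVP, 33.7 kcal/mol at B3LYP/6-31G(d), 32.0 kcal/mol at M06-2X/6-31G(d), 26.6 kcal/mol at PBE0-D3(BJ)/def2-TZVP and 33.6 kcal/mol at ωB97M-V/def2-TZVP. The blind forecast of 45.0 kcal/mol for the barrier in electronic energy above the separated molecules at ωB97M-V/def2-TZVP//B3LYP-D3(BJ)/def2-SVP in the gas phase was 11.4 kcal/mol too high.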